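Two groups mark the reacting atoms of `COC[c:3]1nc[cH:5][n:4][n:2]1.CO[C:7]#[CH:1]>>COC[c:3]1nc[cH:5][c:7](OC)[cH:1]1.[N:4]#[N:2]`: a methoxymethyl group on C3 of the ring and a methoxy group on C7 of the alkyne. C5 and C1 each carry a hydrogen. C3 stands between N2 and the third ring nitrogen, and C5 is bonded to N4, which is bonded to N2. Read from the labels, C3-C1 forms and C5-C7 forms, while C3-N2 breaks and N4-C5 breaks; N2 and N4 leave the ring as dinitrogen, and a pyridine ring remains. How high is the saddle point of this step above the separated molecules? How far does that number move with the kind of energy, with the level of theory and with the medium?

The step drawn here, read from left to right, is a Diels-Alder reaction of a triazine or pyridazine with an alkyne in which dinitrogen leaves in the same kinetic step. From the saddle point the path followed at this level leads down to the aromatic ring and dinitrogen and passes the bicyclic adduct's geometry without stopping at a minimum.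

In all that comes next, unless the sentence names something else, read every energy as electronic energy at ωB97M-V/def2-TZVP on geometries from B3LYP-D3(BJ)/def2-SVP in the gas phase and every barrier as measured from the separated molecules. The calculation arrives at a barrier of 20.3 kcal/mol at ωB97M-V/def2-TZVP//B3LYP-D3(BJ)/def2-SVP in the gas phase, in electronic energy, above the separated molecules. With zero-point energy the step has a barrier of 21.3 kcal/mol at ωB97M-V/def2-TZVP//B3LYP-D3(BJ)/def2-SVP in the gas phase, in electronic energy with zero-point energy, above the separated molecules. Enthalpy gives a barrier of 20.6 kcal/mol at ωB97M-V/def2-TZVP//B3LYP-D3(BJ)/def2-SVP in the gas phase, in enthalpy, above the separated molecules. The free energy comes out as a barrier of 34.5 kcal/mol at ωB97M-V/def2-TZVP//B3LYP-D3(BJ)/def2-SVP in the gas phase, in free energy (harmonic, 1 atm), above the separated molecules. Treating the low modes separately leads to a barrier of 34.7 kcal/mol at ωB97M-V/def2-TZVP//B3LYP-D3(BJ)/def2-SVP in the gas phase, in free energy (low modes after Grimme, 1 atm), above the separated molecules. The standard state of a free energy for dissolved species is the agreed reference concentration at which every species is counted. On the molar standard state the harmonic treatment gives a barrier of 32.6 kcal/mol at ωB97M-V/def2-TZVP//B3LYP-D3(BJ)/def2-SVP in the gas phase, in free energy (harmonic, 1 M), above the separated molecules. The low-mode treatment on that state gives a barrier of 32.8 kcal/mol at ωB97M-V/def2-TZVP//B3LYP-D3(BJ)/def2-SVP in the gas phase, in free energy (low modes after Grimme, 1 M), above the separated molecules.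

The next variable is the level of theory, with the geometries held fixed. On the geometries optimised at B3LYP-D3(BJ)/def2-SVP, the saddle point's and those of the minima on both sides, the barrier in electronic energy above the separated molecules in the gas phase comes to 15.8 kcal/mol at B3LYP-D3(BJ)/def2-SVP, 14.8 kcal/mol at B3LYP-D3(BJ)/6-31G(d), 18.7 kcal/mol at M06-2X/6-311+G(d,p) and 20.3 kcal/mol at ωB97M-V/def2-TZVP. Against the geometry's own level, from B3LYP-D3(BJ)/def2-SVP to M06-2X/6-311+G(d,p)//B3LYP-D3(BJ)/def2-SVP the barrier, counted from the separated molecules, rises by 2.9 kcal/mol; both barriers are in electronic energy in the gas phase.

The last variable is a continuum solvent around the same saddle point. With one continuum model, the barrier, counted from the separated molecules, rises by 3.5 kcal/mol on the way from the gas phase into a conductor-like polarizable continuum model of acetonitrile, at B3LYP-D3(BJ)/def2-SVP, in electronic energy, and with the other, the barrier, counted from the separated molecules, rises by 4.0 kcal/mol on the way from the gas phase into the SMD (solvation model based on density) continuum model of acetonitrile, at B3LYP-D3(BJ)/def2-SVP, in electronic energy. For the second solvent, the barrier, counted from the separated molecules, rises by 2.0 kcal/mol on the way from the gas phase into a conductor-like polarizable continuum model of toluene, at B3LYP-D3(BJ)/def2-SVP, in electronic energy, and the barrier, counted from the separated molecules, rises by 2.7 kcal/mol on the way from the gas phase into the SMD (solvation model based on density) continuum model of toluene, at B3LYP-D3(BJ)/def2-SVP, in electronic energy.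

Where does the step lead? The step has a -105.8 kcal/mol reaction energy at B3LYP-D3(BJ)/def2-SVP in the gas phase, in electronic energy, between the minima at the two ends of the path. The same step has a -110.9 kcal/mol reaction energy at ωB97M-V/def2-TZVP//B3LYP-D3(BJ)/def2-SVP in the gas phase, in electronic energy, between the minima at the two ends of the path.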